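Each of the two bridgehead carbons of `COC(=O)[C:5]1=[C:10](C(F)(F)F)[C@H:4]2[CH:8]=[CH:7][C@@H:11]1[C:1](=O)[O:2]2`, C4 and C11, bears one hydrogen. C4 is bonded to the lactone oxygen O2, to the alkene carbon C8 and to C10, which carries the trifluoromethyl group. C11 is bonded to the lactone carbonyl carbon C1, to the alkene carbon C7 and to C5, which carries the methyl ester group. Three two-atom bridges span C4 and C11: the double-bonded pair C5 and C10, the double-bonded pair C7 and C8, and the lactone pair C1 and O2, in which C1 also bears a carbonyl oxygen. The step as drawn is `COC(=O)[C:5]1=[C:10](C(F)(F)F)[C@H:4]2[CH:8]=[CH:7][C@@H:11]1[C:1](=O)[O:2]2>>O=[C:1]=[O:2].COC(=O)[c:5]1[cH:11][cH:7][cH:8][cH:4][c:10]1C(F)(F)F`. As drawn, from left to right, this step is a retro-Diels-Alder loss of carbon dioxide from the bicyclic adduct of a 2-pyrone and an alkyne. Two bonds break, C11-C1 and C4-O2, and each joins a bridgehead to the lactone bridge. O2-C1 rises to a double bond, and C1 now bears two oxygens and nothing else. These two atoms and the carbonyl oxygen make up the carbon dioxide `O=C=O`. The new ring system is the benzene ring of `COC(=O)[c:5]1[cH:11][cH:7][cH:8][cH:4][c:10]1C(F)(F)F`, built from the six carbons C4, C8, C7, C11, C5 and C10. In this ring C4 and C11 each bear one hydrogen and two ring neighbours.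
Gas phase, electronic energies, barriers from the reactant at its lowest located minimum; the geometries come from B3LYP-D3(BJ)/def2-SVP. Between B3LYP/def2-SVP and B3LYP-D3(BJ)/def2-SVP this step's barrier moves by -0.4 kcal/mol: from 16.3 kcal/mol to 15.9 kcal/mol. Its class, 357 steps computed alike, has a median of -0.4 kcal/mol for that change, with eight of ten from -0.7 kcal/mol to -0.1 kcal/mol: this step lies inside that span. For a next step computed alike expect the barrier at B3LYP-D3(BJ)/def2-SVP within 0.3 kcal/mol of its barrier at B3LYP/def2-SVP plus the class's median: of the steps counted, eight of ten or more bear that out. On this step itself the barrier at B3LYP/def2-SVP lies 0.4 kcal/mol from the one at B3LYP-D3(BJ)/def2-SVP; the median added brings it to 15.9 kcal/mol, 0.0 kcal/mol away: within the allowance. This step is one of the 357 steps counted.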